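The step drawn as `C#[C:4][O:9][CH:6](N)[O:2]C>>N[CH:6]=[O:9].C#[C:4][O:2]C` starts from one molecule in which C6 carries a hydrogen, an amino group and two oxygens, O2 and O9; O2 bears a methyl group, and O9 bears C4, the inner carbon of an ethynyl group. The class of this step gathers steps that start from one molecule, drawn from two public data sets and recomputed at one level, in each of which, as here, a carbon-oxygen bond forms, two carbon-oxygen bonds break and a carbon-oxygen single bond becomes a double bond. Of a structure only the changing bonds, and which of them have an atom in common, decide on membership; 10 non-hydrogen atoms is the largest member's size. The reactant is an open chain, and its reacting atoms run in sequence from C4 through O9 and C6 to O2. C6 is the one saturated carbon among them, and the amino group on it holds the one nitrogen of the molecule. C4 is triply bonded to its neighbouring carbon, which carries a hydrogen. At C4 one oxygen replaces the other: O9-C4 breaks and O2-C4 forms. At C6, C6-O2 breaks and C6-O9 rises to a double bond. At the saddle point C4, O9, C6 and O2 form a ring of four atoms. The products are formamide, `N[CH:6]=[O:9]`, in which O9 is now a carbonyl oxygen on C6, and methoxyacetylene, `C#[C:4][O:2]C`, in which O2 now bears the ethynyl group beside its methyl group. In this class one molecule passes through the saddle point; level, geometries and harmonic frequencies: B3LYP-D3(BJ)/def2-SVP, gas phase; both barriers count from the minimum at the reactant end of the path. At absolute zero the vibrations still hold energy, the zero-point energy; its change up to the saddle point corrects the electronic barrier. This step's barrier goes from 54.9 kcal/mol in electronic energy to 53.2 kcal/mol with zero-point energy: by -1.7 kcal/mol. -2.7 kcal/mol is the median correction over 110 of the class's steps, and -3.4 kcal/mol to -1.6 kcal/mol holds four in five of them; the step told here lies inside that range. A margin of 1.1 kcal/mol around the electronic barrier less 2.7 kcal/mol took in at least four in five of these steps: keep it for a further step. What the median correction gives here, 52.2 kcal/mol, misses the computed 53.2 kcal/mol by 1.0 kcal/mol: inside the margin.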